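A forecaster of this step could see the structures, the bonds that change, the level and the medium; it could see no number of the calculation. The reactant `CC(=O)c1ccc([C@:2]2(C)[CH2:8][C:1](=O)[O:7]2)cc1` holds a four-membered lactone ring. In that ring C2 bears a methyl group and an aryl ring with a para acetyl group, and it is joined to C8 and O7; C1 is the carbonyl carbon, also joined to C8 and O7. The products are the diketone `CC(=O)c1ccc([C:2](C)=[O:7])cc1` and ketene `[CH2:8]=[C:1]=O`. C8-C2 and O7-C1 break, while C2-O7 rises to a double bond and C8-C1 rises to a double bond.

The forecaster reasoned that stretching C8-C2 would leave an oxocarbenium-like centre at C2 and an enolate-like carbon at C8. It thought the lone pairs of O7, the methyl group and the aryl ring would stabilize C2, and it thought the carbonyl at C1 would stabilize C8. The forecaster judged that pair of charges to be a far better arrangement than the alkoxide and acylium that would come from stretching O7-C1. The forecaster expected C8-C2 to be much longer than O7-C1 at the transition state, and expected O7-C1 to be stretched only in part. The forecaster reasoned that this ring would lack a good leaving fragment and would give a relatively high-energy ketene, and that the absence of solvent would leave the developing charges unstabilized. It expected the para acetyl group to weaken the stabilization at C2 and so raise the barrier somewhat. The forecaster concluded that one bond would be substantially broken and the other partly stretched at a central transition state.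

For the carbon-carbon bond, the optimised structures place C8-C2 at 1.55 Å at the reactant end of the path and C8-C2 at 2.43 Å at the transition state; the forecast of 2.25 Å for C8-C2 is 0.18 Å shorter than the calculated value. On the acyl side, the path carries O7-C1 at 1.37 Å at the reactant end of the path and O7-C1 at 1.60 Å at the transition state. The forecast of 1.75 Å for O7-C1 is 0.15 Å longer than the calculated value and counts as a hit.

For the state of the bonds, bond orders are Wiberg bond orders in the IAO basis and charges are IAO charges, at B3LYP-D3(BJ)/def2-SVP. The two breaking bonds carry a C8-C2 bond order of 0.28 at the transition state and an O7-C1 bond order of 0.62. Beside them stand a C8-C1 bond order of 1.37 and a C2-O7 bond order of 1.27. In terms of progress, C8-C2 has made 71% of its change in bond order, and O7-C1 has made 41% of its change in bond order. The calculation also yields a synchronicity of 0.74 at the transition state, and on average the two breaking bonds stand at 56% of their change in bond order at the transition state. As for the position of the saddle point on the path, the blind forecast that the transition state would be central holds: the saddle point is central. The path has a single stage.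

The ring atoms carry a charge of -0.33 e on C8 at the reactant end of the path and then a charge of -0.45 e on C8 at the transition state. The other end of the breaking carbon-carbon bond has a charge of 0.23 e on C2 at the reactant end of the path and then a charge of 0.35 e on C2 at the transition state.

Turning to energy, the level is ωB97M-V/def2-TZVP//B3LYP-D3(BJ)/def2-SVP in the gas phase and the energies are given in electronic energy, unless something else is named; a barrier is counted from the reactant at its lowest located minimum. The whole step comes to a 27.3 kcal/mol reaction energy in electronic energy between the separate, relaxed molecules of the two sides at ωB97M-V/def2-TZVP//B3LYP-D3(BJ)/def2-SVP in the gas phase. The climb comes out as a 54.5 kcal/mol barrier in electronic energy above the reactant at its lowest located minimum at ωB97M-V/def2-TZVP//B3LYP-D3(BJ)/def2-SVP in the gas phase. The blind forecast of 46.0 kcal/mol for the barrier in electronic energy above the reactant at its lowest located minimum at ωB97M-V/def2-TZVP//B3LYP-D3(BJ)/def2-SVP in the gas phase lies 8.5 kcal/mol under the calculated value.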